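`C[C:8](=[CH2:9])[CH2:6][S@:4](C)=[N:3]C(=O)c1ccco1`

The bonds to make and break are C9-N3 and C6-S4, in this reaction: `C[C:8](=[CH2:9])[CH2:6][S@:4](C)=[N:3]C(=O)c1ccco1>>C[C:8]([CH2:9][N:3](C(=O)c1ccco1)[S:4]C)=[CH2:6]`. As drawn, from left to right, this step is a [2,3] rearrangement of an allyl sulfilimine to an N-allyl sulfenamide. C9-N3 forms and C6-S4 breaks. C9-C8 drops to a single bond, and C8-C6 rises to a double bond. The sulfur-nitrogen bond is drawn double on the left and single on the right. In the reactant, C8 carries a methyl group and is bonded to two methylene carbons: C9, the terminal alkene carbon, and C6, which is bonded to S4. S4 has three partners, C6, N3 and a methyl group, and carries a stereo mark in the drawing. N3 has one partner besides sulfur, an acyl group whose carbonyl carbon is attached to a five-membered furan ring, at the ring carbon next to the ring oxygen. In the product, N3 has three partners: C9, S4 and that carbonyl carbon. S4 has two partners, N3 and its methyl group, and carries no stereo mark. C6 is now the terminal alkene carbon, and C9 is a methylene carbon linking C8 to N3. Every structure stays as optimised in the gas phase; a solvent model changes the energy alone; every barrier here is an electronic energy at B3LYP-D3(BJ)/def2-SVP; barriers are heights above the reactant at its lowest located minimum. The barrier of this step is 14.9 kcal/mol in a conductor-like polarizable continuum model of acetonitrile, 14.4 kcal/mol in the SMD (solvation model based on density) continuum model of acetonitrile; that makes a shift of -0.5 kcal/mol. Across the 70 steps counted in this class, the same change of model shifts the barrier by -0.7 kcal/mol in the median, and by -0.8 kcal/mol to -0.4 kcal/mol in eight of ten; this step is one of the counted; it lies within that span. When a further step of the class is taken up, to get the barrier in the SMD model of acetonitrile, take 0.7 kcal/mol off the one in the conductor-like model of acetonitrile, plus or minus 0.3 kcal/mol (so far does the span reach from its median); the margin takes up the spread of the shift: how near a continuum model comes to a real solvent is another matter. Worked through for this step, 14.9 kcal/mol less 0.7 kcal/mol equals 14.2 kcal/mol; in the SMD model of acetonitrile the calculation finds 14.4 kcal/mol, so that 0.2 kcal/mol lies between the two, inside the margin; without the 0.7 kcal/mol of the rule the gap is 0.5 kcal/mol. On the same geometries the more reliable ωB97M-V/def2-TZVP puts this step's gas-phase barrier 11.2 kcal/mol higher than B3LYP-D3(BJ)/def2-SVP does.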